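In `C[C:3]1=[C:7](C(F)F)[CH2:1][N:9]=[N:8][CH2:5]1`, a six-membered ring, C3 carries a methyl group and C7 a difluoromethyl group, and a double bond joins these two carbons. The difluoromethyl carbon itself bears one hydrogen and the two fluorines. Each of the two substituted ring carbons has a methylene neighbour: C1 stands next to C7, and C5 stands next to C3. C3 and C7 bear no hydrogen, while C1 and C5 bear two each. The methylene carbons are the ring's links to nitrogen, C1 to N9 and C5 to N8, and a double bond joins N8 and N9. The nitrogen pair carries no substituent at all. The substituents make the two sides of the ring different: the side of C1 and C7 carries the fluorines, the side of C3 and C5 the methyl group.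

The reaction as drawn is `C[C:3]1=[C:7](C(F)F)[CH2:1][N:9]=[N:8][CH2:5]1>>C[C:3]([C:7](C(F)F)=[CH2:1])=[CH2:5].[N:9]#[N:8]`. Across the arrow the ring is gone, and two molecules stand on the right: the diene `[CH2:5]=[C:3](C)[C:7](=[CH2:1])C(F)F` and dinitrogen, `[N:9]#[N:8]`. Two bonds break, C1-N9 and C5-N8, and each joins a methylene carbon to nitrogen. The nitrogen pair leaves as a molecule of its own, and N8-N9 rises to a triple bond. The four carbons stay connected in the sequence C1, C7, C3, C5 and become the chain of the diene. C1-C7 rises to a double bond, C3-C5 rises to a double bond, and C7-C3 drops to a single bond. C1 and C5 end as the methylene ends of the diene, and the methyl and difluoromethyl groups remain on C3 and C7, its two inner carbons. Every one of the six bonds of the ring changes across the arrow.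

No structure was relaxed in a solvent: each number there rests on single points at the gas-phase geometries and is set against the gas phase; energies are electronic, at B3LYP-D3(BJ)/def2-SVP, the barrier counted from the minimum at the reactant end of the path; 0.5 kcal/mol or less counts as about the same. The calculation finds a barrier of 10.5 kcal/mol in the gas phase. For acetonitrile, the conductor-like model raises the barrier by 2.3 kcal/mol; SMD raises it by 3.2 kcal/mol. For toluene, the conductor-like model raises the barrier by 1.3 kcal/mol; SMD raises it by 1.8 kcal/mol. Of the two solvents in the conductor-like model, acetonitrile gives the higher barrier, by 1.0 kcal/mol. The charges are IAO charges. The labelled atoms are the ring carbons C1, C3, C5 and C7 and the ring nitrogens N8 and N9: C1-N9 and C5-N8 break, C1-C7 and C3-C5 rise to double bonds, C7-C3 drops to a single bond, and N8-N9 rises to a triple bond. Signs aside, the labelled atoms bear about as much charge at the transition state as at the reactant end of the path. Of every 100 steps computed alike whose labelled atoms bear about as much charge, signs aside, at the transition state, acetonitrile in the conductor-like model lowers the barrier in 48, leaves it about the same in 35 and raises it in 17: this step is one of the 17 with the higher barrier; in SMD acetonitrile raises this step's barrier.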